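`C1CC([NH2+:7][BH3-:5])C1.C1C[C:9](=[O:6])C1`

The bonds H7-O6 and H5-C9 have to form, and the bonds H7-N7 and B5-H5 have to break, in the reaction `C1CC([NH2+:7][BH3-:5])C1.C1C[C:9](=[O:6])C1>>C1CC([NH:7][BH2:5])C1.C1C[CH:9]([OH:6])C1`. As drawn, from left to right, this step is a transfer of two hydrogens from an amine borane to a carbonyl group. The amine borane `[BH3-:5][NH2+:7]C1CCC1` carries a four-membered carbon ring. The carbonyl compound `[O:6]=[C:9]1CCC1` has a four-membered ring as well. N7 stands on the ring of the amine borane and is joined to B5. As drawn, N7 bears a positive formal charge and B5 a negative one. N7 carries two hydrogens, one of them H7, and B5 carries three, one of them H5. The ring carbon C9 is joined to O6 by a double bond. The drawing moves H7 from N7 to O6 and H5 from B5 to C9. C9-O6 drops to a single bond. In `[OH:6][CH:9]1CCC1`, C9 bears the former H5 and O6 bears the former H7. In `[BH2:5][NH:7]C1CCC1`, N7 and B5 stay joined; N7 keeps one hydrogen and B5 keeps two. The drawing leaves open how high the path climbs and how the four changes are timed. By bond order is meant the Wiberg bond order in the IAO basis, by charge the IAO charge. Unless something else is named, an energy here is an electronic energy at B3LYP-D3(BJ)/def2-SVP in the gas phase and a barrier is counted from the complex of the two partners.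

The atoms to look at are H7 and H5. 3% of the way along the stretch of the path in which the bonds change, the electronic energy at B3LYP-D3(BJ)/def2-SVP in the gas phase lies 6.6 kcal/mol above the complex of the two partners; H7-O6 measures 1.69 Å (bond order 0.09), H5-C9 measures 2.01 Å (0.06), H7-N7 measures 1.04 Å (0.80), B5-H5 measures 1.22 Å (0.90). Where does the transition state lie? The transition state lies at 39% of the stretch of the path in which the bonds change. How far have the four forming and breaking bonds come there? Early or late is judged here by the bond orders: on average the four forming and breaking bonds have come 40% of their way at the transition state (early under 40%, late over 60%), which makes it central; the place on the way, in per cent of the stretch, is a second measure. How high is the saddle point? The climb comes out as a 14.5 kcal/mol barrier above the complex of the two partners, in electronic energy at B3LYP-D3(BJ)/def2-SVP in the gas phase. Beside it stands an 18.4 kcal/mol barrier above the complex of the two partners, in electronic energy at ωB97M-V/def2-TZVP//B3LYP-D3(BJ)/def2-SVP in the gas phase.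

Do H7-O6 and H7-N7 change together or one after the other? Along the path H7-O6 and H7-N7 change together. How do these two bonds to H7 compare at the transition state? H7-O6 and H7-N7 are about equally far along at the transition state. How do the two bonds to H5 compare there? B5-H5 and H5-C9 are about equally far along at the transition state. Which has come further at the transition state, B5-H5 or H7-N7? At the transition state, B5-H5 is further along than H7-N7. Where on the path does each of the four bonds reach the middle of its change? H7-O6 has made half of its change by 44% of the stretch of the path in which the bonds change, and H7-N7 has made half of its change by 44% of that stretch. H5-C9 has made half of its change by 40% of that stretch, and B5-H5 has made half of its change by 39% of that stretch.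

The bonds to look at now are H7-O6 and H5-C9. 77% of the way along the stretch of the path in which the bonds change, the electronic energy at B3LYP-D3(BJ)/def2-SVP in the gas phase lies 0.6 kcal/mol below the complex of the two partners; H7-O6 measures 0.98 Å (bond order 0.77), H5-C9 measures 1.11 Å (0.82), H7-N7 measures 1.81 Å (0.10), B5-H5 measures 1.71 Å (0.12). From the point at 77% of that stretch the energy has 8.3 kcal/mol yet to fall to the minimum at the product end of the path. The calculation gives a -8.9 kcal/mol reaction energy between the minima at the two ends of the path, in electronic energy at B3LYP-D3(BJ)/def2-SVP in the gas phase.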